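Study notes: one diene, one dienophile, four ways to join them.

All four paths start from the same pair, the diene `F/[CH:1]=[CH:5]/[CH:9]=[CH2:2]` and the dienophile `C[C:8](C=O)=[CH2:7]`. Reading the labels: C1 carries the fluorine and C2 is the methylene end of the diene, with C5 and C9 as its inner carbons. On the dienophile, C8 carries the methyl and formyl groups and C7 is the methylene end.

The fork has two layers. The pairing of the ends comes before anything else. Two paths join C2 to C7 and C1 to C8, which puts C1 and C8 next to each other in the new six-membered ring. These are the ortho paths, drawn here for endo ortho: `F/[CH:1]=[CH:5]/[CH:9]=[CH2:2].C[C:8](C=O)=[CH2:7]>>C[C@:8]1(C=O)[C@@H:1](F)[CH:5]=[CH:9][CH2:2][CH2:7]1`. The other two join C2 to C8 and C1 to C7, which leaves C7 between C1 and C8 in the ring. These are the meta paths, drawn here for exo meta: `F/[CH:1]=[CH:5]/[CH:9]=[CH2:2].C[C:8](C=O)=[CH2:7]>>C[C@:8]1(C=O)[CH2:2][CH:9]=[CH:5][C@H:1](F)[CH2:7]1`.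

The second layer is a name. Within a pairing, the same two bonds form, and the path is endo or exo. In endo the formyl group on the dienophile points towards the diene's two inner carbons, and in exo it points away from them. Compare the products `C[C@@:8]1(C=O)[CH2:7][CH2:2][CH:9]=[CH:5][C@@H:1]1F` (endo ortho) and `C[C@:8]1(C=O)[CH2:7][CH2:2][CH:9]=[CH:5][C@@H:1]1F` (exo ortho): they are drawn alike except at C8. The meta pair, `C[C@@:8]1(C=O)[CH2:2][CH:9]=[CH:5][C@H:1](F)[CH2:7]1` (endo meta) and `C[C@:8]1(C=O)[CH2:2][CH:9]=[CH:5][C@H:1](F)[CH2:7]1` (exo meta), differs at C8 too.

Whatever the path, C9-C5 rises to a double bond, C2-C9 drops to a single bond, C5-C1 drops to a single bond, and C7-C8 drops to a single bond. In all four transition states the reacting atoms form a ring of six atoms.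

Open questions for each path: how long are the two new bonds at the transition state, how far have they come, and how high is the barrier? Then, across the paths: does the pairing or the endo and exo name show up in the barriers? And does one new bond run ahead of the other?

One note on the progress figures: bond orders are Wiberg bond orders in the IAO basis, at B3LYP-D3(BJ)/def2-SVP.

Take endo ortho, with C2-C7 and C1-C8 as the new bonds. The saddle point shows 2.06 Å for C2-C7 and 2.61 Å for C1-C8 at the transition state of the endo ortho path. How far have the two come? On average the two forming bonds stand at 32% of their change in bond order. Energies enter here, and one convention serves this whole note: unless something else is named, an energy here is an electronic energy at ωB97M-V/def2-TZVP on geometries from B3LYP-D3(BJ)/def2-SVP in the gas phase and a barrier is counted from the separated molecules. Endo ortho has a barrier of 19.0 kcal/mol in electronic energy above the separated molecules at ωB97M-V/def2-TZVP//B3LYP-D3(BJ)/def2-SVP in the gas phase on the endo ortho path.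

Exo meta pairs the ends the other way, with C2-C8 and C1-C7 as the new bonds. Its saddle point has 2.54 Å for C2-C8 and 2.06 Å for C1-C7 at the transition state of the exo meta path. On average the two forming bonds stand at 34% of their change in bond order. This path shows a barrier of 20.1 kcal/mol in electronic energy above the separated molecules at ωB97M-V/def2-TZVP//B3LYP-D3(BJ)/def2-SVP in the gas phase on the exo meta path.

Exo ortho returns to C2-C7 and C1-C8. The optimised structure has 2.05 Å for C2-C7 and 2.62 Å for C1-C8 at the transition state of the exo ortho path. On average the two forming bonds stand at 33% of their change in bond order. The path comes to a barrier of 19.4 kcal/mol in electronic energy above the separated molecules at ωB97M-V/def2-TZVP//B3LYP-D3(BJ)/def2-SVP in the gas phase on the exo ortho path.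

Now endo meta, with C2-C8 and C1-C7 again. Here the saddle point shows 2.55 Å for C2-C8 and 2.06 Å for C1-C7 at the transition state of the endo meta path. On average the two forming bonds stand at 33% of their change in bond order. Endo meta has a barrier of 19.9 kcal/mol in electronic energy above the separated molecules at ωB97M-V/def2-TZVP//B3LYP-D3(BJ)/def2-SVP in the gas phase on the endo meta path.

Now the verdict, starting with the two ortho paths. Side by side, the barrier in electronic energy above the separated molecules at ωB97M-V/def2-TZVP//B3LYP-D3(BJ)/def2-SVP in the gas phase of the endo ortho path and that of the exo ortho path lie 0.4 kcal/mol apart, which counts as about the same. On naming one of this pair, the endo ortho path and the exo ortho path lie too close to name a winner. Next, endo ortho beside endo meta: here the barrier in electronic energy above the separated molecules at ωB97M-V/def2-TZVP//B3LYP-D3(BJ)/def2-SVP in the gas phase of the endo ortho path and that of the endo meta path lie 0.9 kcal/mol apart, which counts as about the same. For endo ortho beside exo meta, the barrier in electronic energy above the separated molecules at ωB97M-V/def2-TZVP//B3LYP-D3(BJ)/def2-SVP in the gas phase on the exo meta path, 20.1 kcal/mol, is higher than that on the endo ortho path, 19.0 kcal/mol. The two meta paths make the remaining pair to check, and the barrier in electronic energy above the separated molecules at ωB97M-V/def2-TZVP//B3LYP-D3(BJ)/def2-SVP in the gas phase on the endo meta path, 19.9 kcal/mol, and that on the exo meta path, 20.1 kcal/mol, are about the same. Over the whole series the calculation spans a range of 1.1 kcal/mol between the lowest and the highest value of the barrier in electronic energy above the separated molecules at ωB97M-V/def2-TZVP//B3LYP-D3(BJ)/def2-SVP in the gas phase in the series.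

What about the transition states themselves? Where do they stand along the paths? In the calculation, the transition state is early in all four paths. Which new bond has come further? In the ortho pair, at the transition state of the endo ortho path, C1-C8 is less advanced than C2-C7, and at the transition state of the exo ortho path, C2-C7 is further along than C1-C8. In the meta pair, at the transition state of the exo meta path, C2-C8 is less advanced than C1-C7, and at the transition state of the endo meta path, C1-C7 is further along than C2-C8. How evenly do the two bonds form on each path? For the four side by side, in rising order of the synchronicity at the transition state: the endo ortho path, 0.56, and the exo ortho path, 0.60, about the same; the endo meta path, 0.67, and the exo meta path, 0.69, about the same.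

Where do the four paths end up? In rising order of the reaction energy in electronic energy between the separate, relaxed molecules of the two sides at ωB97M-V/def2-TZVP//B3LYP-D3(BJ)/def2-SVP in the gas phase: the endo meta path, -44.7 kcal/mol, and the exo meta path, -44.4 kcal/mol, and the endo ortho path, -44.0 kcal/mol, and the exo ortho path, -43.9 kcal/mol, about the same.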